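Start with the bonds that have to be made and broken in `C[Si](C)(C)[C:6]1=[CH:2][CH2:5][C:1]1=O>>C[Si](C)(C)[C:6]([CH:2]=[CH2:5])=[C:1]=O`: C1-C5 breaks, C1-C6 rises to a double bond, C2-C5 rises to a double bond, and C6-C2 drops to a single bond. How many bonds are cut outright? One, and you have just heard its labels. Does a bond appear between atoms that were apart? None does: each pair of carbons that ends with a double bond is already joined in the reactant.

Now read the left-hand structure with me. What is the ring? Four carbons, C1, C2, C5 and C6, closed on themselves, so you are looking at a four-membered ring, a cyclobutenone. C1 carries the carbonyl oxygen. C6 carries the trimethylsilyl group and is doubly bonded to C2. C2 holds one hydrogen, and C5 is the methylene of the ring, joined to C2 and to C1.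

Next, the right-hand structure. Where has the ring gone? It is open, and the chain runs from C5 through C2, C6 and C1 to the oxygen. C5 is now the methylene end of a vinyl group, with C2 as its inner carbon. C6 holds the vinyl group and the trimethylsilyl group. C1 stands between C6 and the oxygen with a double bond to each. That is a ketene, so the product is a vinylketene.

Now count the double bonds as drawn. The reactant has two, one in the ring and the carbonyl. The product has three, one in the vinyl group and two at C1. You have one step here, from a closed ring to an open chain.

No structure was relaxed in a solvent: each number there rests on single points at the gas-phase geometries and is set against the gas phase; energies are electronic, at B3LYP-D3(BJ)/def2-SVP, the barrier counted from the minimum at the reactant end of the path; 0.5 kcal/mol or less counts as about the same.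

The ring opening has, in the calculation, a barrier of 24.2 kcal/mol in the gas phase.

The conductor-like model raises the barrier by 1.1 kcal/mol in acetonitrile and raises it by 0.6 kcal/mol in toluene.

The oxygen stands on C1 on both sides of the arrow.

SMD raises the barrier by 1.7 kcal/mol in acetonitrile and raises it by 1.4 kcal/mol in toluene.

The trimethylsilyl group stands on C6 on both sides of the arrow.

Between the conductor-like model and SMD the barrier differs most for toluene: by 0.8 kcal/mol, SMD's being the higher.

Charges are IAO charges.

The labelled atoms are C1, C2, C5 and C6, the carbons of the ring as drawn: at them C1-C5 breaks, C1-C6 and C2-C5 each rise to a double bond, and C6-C2 drops to a single bond.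

At the transition state the labelled atoms bear about as much charge, signs aside, as at the reactant end of the path.

In every 100 steps computed alike whose labelled atoms bear about as much charge, signs aside, at the transition state, acetonitrile in the conductor-like model lowers the barrier in 51, raises it in 16 and leaves it about the same in 33: this step belongs to the 16 with the higher barrier; in SMD acetonitrile raises this step's barrier.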